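Note to self, on what one barrier really means.

Start from the drawing: `C[C:3](=[CH2:6])[C-:1](c1cc(F)cc(F)c1)[N+:7](C)=[CH2:9]>>C[C:3]1=[C:1](c2cc(F)cc(F)c2)[N:7](C)[CH2:9][CH2:6]1`. C1 carries the formal negative charge and a difluorophenyl group, and its other two neighbours are C3 and N7. N7 carries the formal positive charge and a methyl group, and a double bond joins it to the methylene end C9. C3 carries a methyl group and a double bond to the other methylene end, C6. Those two methylene ends are the atoms that meet: C9-C6 forms. As drawn, C1-C3 rises to a double bond, N7-C9 drops to a single bond and C3-C6 drops to a single bond. The product holds a five-membered ring with one nitrogen in it, and both formal charges are gone from the drawing.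

The step drawn here, read from left to right, is a 1,5-electrocyclisation of a C-vinyl azomethine ylide.

How high is the barrier to this? Does the number move when the kind of energy changes? And from which point is it counted?

Convention for these notes: unless the sentence names something else, read every energy as electronic energy at ωB97M-V/def2-TZVP on geometries from B3LYP-D3(BJ)/def2-SVP in the gas phase and every barrier as measured from the reactant at its lowest located minimum. The calculation finds a 10.3 kcal/mol barrier at ωB97M-V/def2-TZVP//B3LYP-D3(BJ)/def2-SVP in the gas phase, in electronic energy, above the reactant at its lowest located minimum.

Now through the kinds of energy, one at a time. The zero-point term comes first. With it the step has a 10.3 kcal/mol barrier at ωB97M-V/def2-TZVP//B3LYP-D3(BJ)/def2-SVP in the gas phase, in electronic energy with zero-point energy, above the reactant at its lowest located minimum. The thermal terms are next, and here the step has a 9.9 kcal/mol barrier at ωB97M-V/def2-TZVP//B3LYP-D3(BJ)/def2-SVP in the gas phase, in enthalpy, above the reactant at its lowest located minimum. Then comes a 10.5 kcal/mol barrier at ωB97M-V/def2-TZVP//B3LYP-D3(BJ)/def2-SVP in the gas phase, in free energy (harmonic, 1 atm), above the reactant at its lowest located minimum.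

The treatment of low modes after Grimme puts each vibration's entropy between that of a harmonic oscillator and that of a free rotor, the softer the vibration the closer to the rotor, and keeps zero-point energy and enthalpy harmonic. With that treatment the step has a 10.6 kcal/mol barrier at ωB97M-V/def2-TZVP//B3LYP-D3(BJ)/def2-SVP in the gas phase, in free energy (low modes after Grimme, 1 atm), above the reactant at its lowest located minimum.

The standard state comes last. Taken at the other one, the step has a 10.6 kcal/mol barrier at ωB97M-V/def2-TZVP//B3LYP-D3(BJ)/def2-SVP in the gas phase, in free energy (low modes after Grimme, 1 M), above the reactant at its lowest located minimum. The harmonic counterpart is a 10.5 kcal/mol barrier at ωB97M-V/def2-TZVP//B3LYP-D3(BJ)/def2-SVP in the gas phase, in free energy (harmonic, 1 M), above the reactant at its lowest located minimum. The same comparison can also be made with the functional used for the geometries. At B3LYP-D3(BJ)/def2-SVP in the gas phase, free energy (low modes after Grimme, 1 M) in place of electronic energy moves the barrier, counted from the reactant at its lowest located minimum, by 0.3 kcal/mol: the two values count as about the same.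

That leaves the zero of the count. All the barriers so far share the zero named in the convention. The path has a starting point of its own, and from there the calculation counts an 8.3 kcal/mol barrier at ωB97M-V/def2-TZVP//B3LYP-D3(BJ)/def2-SVP in the gas phase, in electronic energy, above the minimum at the reactant end of the path.

Last, the product. The step has a -52.3 kcal/mol reaction energy at ωB97M-V/def2-TZVP//B3LYP-D3(BJ)/def2-SVP in the gas phase, in electronic energy, between the minima at the two ends of the path. It also has a -46.3 kcal/mol reaction energy at B3LYP-D3(BJ)/def2-SVP in the gas phase, in electronic energy, between the minima at the two ends of the path.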